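`O=C(c1cccc([C:1]#[N+:2][S-:8])c1)C(F)(F)F.N#C[C:3]#[C:9]C#N`

What varies here is one position: a carbon of the benzene ring, with one ring carbon between it and the ring carbon that bears C1. Four groups are tried there: trifluoroacetyl in `O=C(c1cccc([C:1]#[N+:2][S-:8])c1)C(F)(F)F`, acetoxy in `CC(=O)Oc1cccc([C:1]#[N+:2][S-:8])c1`, methoxycarbonyl in `COC(=O)c1cccc([C:1]#[N+:2][S-:8])c1` and ethyl in `CCc1cccc([C:1]#[N+:2][S-:8])c1`. What has to be known before any number? To begin with, what the four members share. Each of these molecules ends in the chain C1, N2, S8, drawn with a positive charge on N2 and a negative charge on S8. Each meets the partner `N#C[C:3]#[C:9]C#N`, whose two inner carbons are C3 and C9. The trifluoroacetyl case, with its labels, is `O=C(c1cccc([C:1]#[N+:2][S-:8])c1)C(F)(F)F.N#C[C:3]#[C:9]C#N>>N#C[c:3]1[c:1](-c2cccc(C(=O)C(F)(F)F)c2)[n:2][s:8][c:9]1C#N`. Two bonds form, C1-C3 and S8-C9, and the drawn structures show none breaking. Every product carries a five-membered ring of three carbons, one nitrogen and one sulfur.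

Where does the varied group stand relative to all this? It is bonded to the benzene ring and to none of the reacting atoms. As drawn, the groups divide by the atom that joins them to the ring: a carbonyl carbon in the trifluoroacetyl and methoxycarbonyl members, an oxygen in the acetoxy member, a methylene carbon in the ethyl member.

How high is the barrier in each case, and does the group matter at all? One convention comes before any energy: what follows is electronic energy at ωB97M-V/def2-TZVP on geometries from B3LYP-D3(BJ)/def2-SVP in the gas phase wherever nothing else is named, with each barrier counted from the separated molecules. Start with one carbonyl-joined member and the oxygen-joined one: the barrier in electronic energy above the separated molecules at ωB97M-V/def2-TZVP//B3LYP-D3(BJ)/def2-SVP in the gas phase for the trifluoroacetyl member, 3.5 kcal/mol, and that for the acetoxy member, 2.8 kcal/mol, are about the same. Now the other carbonyl-joined member and the methylene-joined one: the barrier in electronic energy above the separated molecules at ωB97M-V/def2-TZVP//B3LYP-D3(BJ)/def2-SVP in the gas phase for the methoxycarbonyl member, 3.4 kcal/mol, and that for the ethyl member, 2.4 kcal/mol, are about the same. How wide is the whole spread? The series spans a range of 1.1 kcal/mol between the lowest and the highest value of the barrier in electronic energy above the separated molecules at ωB97M-V/def2-TZVP//B3LYP-D3(BJ)/def2-SVP in the gas phase in the series. And with the functional that produced the geometries? There the series spans a range of 2.1 kcal/mol between the lowest and the highest value of the barrier in electronic energy above the separated molecules at B3LYP-D3(BJ)/def2-SVP in the gas phase in the series.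

A barrier alone is a thin basis, and a sceptic wants to see what else changes from member to member. Take the reaction energy, the whole way from the two reactants to the ring. The trifluoroacetyl ring comes with a reaction energy for the trifluoroacetyl member of -89.3 kcal/mol in electronic energy between the separate, relaxed molecules of the two sides at ωB97M-V/def2-TZVP//B3LYP-D3(BJ)/def2-SVP in the gas phase. Next comes a reaction energy for the acetoxy member of -89.6 kcal/mol in electronic energy between the separate, relaxed molecules of the two sides at ωB97M-V/def2-TZVP//B3LYP-D3(BJ)/def2-SVP in the gas phase. The calculation also holds a reaction energy for the methoxycarbonyl member of -88.5 kcal/mol in electronic energy between the separate, relaxed molecules of the two sides at ωB97M-V/def2-TZVP//B3LYP-D3(BJ)/def2-SVP in the gas phase. For the remaining group there is a reaction energy for the ethyl member of -88.4 kcal/mol in electronic energy between the separate, relaxed molecules of the two sides at ωB97M-V/def2-TZVP//B3LYP-D3(BJ)/def2-SVP in the gas phase.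

What about the transition state itself, and how far along the path does it stand? A measure has to be named for that: the bond orders are of Wiberg's kind, in the IAO basis, at B3LYP-D3(BJ)/def2-SVP. On this measure, the transition state is early in all four members. What does that rest on, bond by bond? Here C1-C3 has covered 15% of the way to its product bond order at the transition state of the trifluoroacetyl member, and S8-C9 has covered 25% of the way to its product bond order. For the group joined through a methylene carbon, on average the two forming bonds stand at 20% of their change in bond order at the transition state of the ethyl member.

And the distances between the reacting atoms? The optimised structures have C1-C3 at 2.42 Å and S8-C9 at 2.50 Å at the transition state of the trifluoroacetyl member, and C1-C3 at 2.44 Å and S8-C9 at 2.48 Å at the transition state of the acetoxy member. The calculation then adds C1-C3 at 2.44 Å and S8-C9 at 2.49 Å at the transition state of the methoxycarbonyl member, and C1-C3 at 2.46 Å and S8-C9 at 2.47 Å at the transition state of the ethyl member.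

One question remains: how evenly do the two new bonds change? For the carbonyl-joined members the answer is a synchronicity of 0.77 at the transition state of the trifluoroacetyl member and a synchronicity of 0.76 at the transition state of the methoxycarbonyl member. The oxygen-joined and methylene-joined members show a synchronicity of 0.75 at the transition state of the acetoxy member and a synchronicity of 0.73 at the transition state of the ethyl member.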